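The step is drawn as `[H]/N=[C:6](/C)[C:7](N)(N)[CH2:2][OH:5]>>N[C:7](N)=[CH2:2].[H]/N=[C:6](/C)[OH:5]`, and its reactant `[H]/N=[C:6](/C)[C:7](N)(N)[CH2:2][OH:5]` carries two amino groups on C7, with the imine carbon C6 and the hydroxymethyl carbon C2 as the neighbours of C7. The steps of one class all share one pattern of changing bonds between the same elements; in this step a carbon-oxygen bond forms, a carbon-carbon bond breaks, a carbon-oxygen bond breaks and a carbon-carbon single bond becomes a double bond; the members are steps that start from one molecule, taken from two public data sets and computed anew. In the steps of one class the same bonds change and the same ones share an atom; the members have at most 10 non-hydrogen atoms. The reacting atoms lie along one open chain that runs C6, C7, C2, O5. The four bonds of C7 go to C6, to C2 and to the two amino nitrogens. C6 carries a methyl group and a double bond to an imine nitrogen that bears one hydrogen. C2 is a methylene carbon, and O5 is the oxygen of the hydroxyl group on it. C6-O5 forms, joining the hydroxyl oxygen to the imine carbon. C7-C6 breaks, parting the imine carbon from the diamino carbon. C2-O5 breaks, parting the hydroxyl group from the methylene carbon. C7-C2 rises to a double bond. At the saddle point the reacting atoms form a ring of four atoms. One product, `[CH2:2]=[C:7](N)N`, is an alkene with a methylene end at C2 and both amino groups at C7; the other, `[H]/N=[C:6](/C)[OH:5]`, has C6 bearing the hydroxyl group of O5 beside the methyl group and the imine nitrogen. B3LYP-D3(BJ)/def2-SVP for energies, geometries and harmonic frequencies alike, an ideal gas at 298.15 K and 1 atm; in this class one molecule passes through the saddle point, and barriers count from the minimum at the reactant end of the path. Zero-point energy, thermal enthalpy and entropy all change on the way up; the first two changes, and minus the temperature times the third, make the electronic barrier a free energy of activation. This step's barrier is 76.5 kcal/mol in electronic energy and 73.6 kcal/mol in free energy: a correction of -2.9 kcal/mol. -2.8 kcal/mol is the median correction over 325 of the class's steps, and -4.6 kcal/mol to -1.5 kcal/mol holds four in five of them; the step told here lies inside that range. An estimate for a further step of the class: its electronic barrier with 2.8 kcal/mol taken off, give or take 1.8 kcal/mol; at least four counted steps in five bear that out. Here: 76.5 kcal/mol less 2.8 kcal/mol leaves 73.7 kcal/mol, against 73.6 kcal/mol computed: 0.1 kcal/mol apart, inside the margin.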